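Look at the step and count the bonds: in `CCC(=O)/[CH:7]=[CH:2]\C.C1CC1[C:8](=[O:10])[O:1][OH:3]>>CCC(=O)[C@H:7]1[C@@H:2](C)[O:3]1.C1CC1[C:8]([OH:10])=[O:1]`, C2-O3, C7-O3 and H3-O10 have to form, while O3-H3 and O3-O1 have to break. As drawn, from left to right, this step is an epoxidation of an alkene by a peracid (the Prilezhaev reaction). Now follow the atoms on the drawing. O3 starts out between O1 and H3, and it ends up bonded to both C2 and C7, so a three-membered ring closes in the product. What happens to H3? It leaves O3 and lands on O10. On the drawing, C2-C7 drops to a single bond, O1-C8 rises to a double bond and C8-O10 drops to a single bond.

The saddle point of this step, with the ketone's carbonyl group s-cis to the reacting double bond, and the minima on both sides were optimised at B3LYP-D3(BJ)/def2-SVP. Every other level in this case is a single point on those geometries. That leaves you with three questions. How high is the barrier at the geometry's own level? How large is the reaction energy? And how far does each barrier shift when you change the level?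

The setting, unless another is named: electronic energy, B3LYP-D3(BJ)/def2-SVP, the gas phase, with a barrier measured from the separated molecules. Begin at the geometry's own level, where the calculation gives a barrier of 13.1 kcal/mol at B3LYP-D3(BJ)/def2-SVP in the gas phase, in electronic energy, above the separated molecules. The step as a whole carries a -46.0 kcal/mol reaction energy at B3LYP-D3(BJ)/def2-SVP in the gas phase, in electronic energy, between the separate, relaxed molecules of the two sides.

Now keep the geometries and turn to the next level. What does the saddle point cost there? A single point yields a barrier of 19.3 kcal/mol at PBE0-D3(BJ)/def2-TZVP//B3LYP-D3(BJ)/def2-SVP in the gas phase, in electronic energy, above the separated molecules. The step as a whole carries a -49.6 kcal/mol reaction energy at PBE0-D3(BJ)/def2-TZVP//B3LYP-D3(BJ)/def2-SVP in the gas phase, in electronic energy, between the separate, relaxed molecules of the two sides. How far is that barrier from where you began? From B3LYP-D3(BJ)/def2-SVP to PBE0-D3(BJ)/def2-TZVP//B3LYP-D3(BJ)/def2-SVP the barrier, counted from the separated molecules, rises by 6.2 kcal/mol; both barriers are in electronic energy in the gas phase.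

One level remains, again as a single point. Here you get a barrier of 25.6 kcal/mol at ωB97X-D/def2-TZVP//B3LYP-D3(BJ)/def2-SVP in the gas phase, in electronic energy, above the separated molecules. For the step as a whole, the calculation has a -50.5 kcal/mol reaction energy at ωB97X-D/def2-TZVP//B3LYP-D3(BJ)/def2-SVP in the gas phase, in electronic energy, between the separate, relaxed molecules of the two sides. And the shift against the geometry's own level? From B3LYP-D3(BJ)/def2-SVP to ωB97X-D/def2-TZVP//B3LYP-D3(BJ)/def2-SVP the barrier, counted from the separated molecules, rises by 12.5 kcal/mol; both barriers are in electronic energy in the gas phase.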